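A: One bond forms and one breaks in `C/[N:8]=[N:3]/[NH:7][CH2:6]C>>C/[N:8]=[N+:3](/[NH-:7])[CH2:6]C`: C6-N3 forms and C6-N7 breaks.

B: So C6, the methylene end of the ethyl group, leaves N7 and ends up on N3?

A: Yes. N3 is the middle atom of the chain of three nitrogens, so the ethyl group shifts between two neighbouring nitrogens. N3 stays bonded to both N8 and N7, and its count of bonded neighbours goes from two to three. N7 keeps its hydrogen, N8 keeps its methyl group, and the product is drawn with a positive charge on N3 and a negative charge on N7.

B: Where do the geometries come from?

A: The saddle point and the minima on both sides were optimised at B3LYP-D3(BJ)/def2-SVP in the gas phase. Every other level is a single point on those geometries.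

B: Then two questions stay open. How high is the saddle point above the reactant end of the path, and how far does that number differ from level to level?

A: Start with the convention: barriers are counted from the minimum at the reactant end of the path; unless something else is named they are given in electronic energy, in the gas phase, at B3LYP-D3(BJ)/def2-SVP.

B: Take the shifts before the barriers. What does the dispersion term do to the barrier?

A: At B3LYP-D3(BJ)/def2-SVP, in electronic energy, the D3(BJ) dispersion term moves the barrier, counted from the minimum at the reactant end of the path, by 0.7 kcal/mol, which counts as about the same.

B: And what happens on going to ωB97M-V/def2-TZVP?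

A: Set against B3LYP-D3(BJ)/def2-SVP, ωB97M-V/def2-TZVP//B3LYP-D3(BJ)/def2-SVP raises the barrier, counted from the minimum at the reactant end of the path, by 1.7 kcal/mol, both in electronic energy in the gas phase.

B: Now the barriers themselves, level by level, in that same sequence.

A: For the shift of C6 from N7 to N3, with the saddle point and the minima on both sides kept as optimised at B3LYP-D3(BJ)/def2-SVP, the barrier in electronic energy above the minimum at the reactant end of the path in the gas phase comes to 76.5 kcal/mol at B3LYP-D3(BJ)/def2-SVP, 77.2 kcal/mol at B3LYP/def2-SVP and 78.2 kcal/mol at ωB97M-V/def2-TZVP.

B: That leaves the two ends of the path. How do the minima stand to each other, with the ethyl group on N7 at one end and on N3 at the other?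

A: The calculation gives a reaction energy in electronic energy between the minima at the two ends of the path at B3LYP-D3(BJ)/def2-SVP in the gas phase that comes to 20.0 kcal/mol. Next comes a reaction energy in electronic energy between the minima at the two ends of the path at B3LYP/def2-SVP//B3LYP-D3(BJ)/def2-SVP in the gas phase that comes to 21.7 kcal/mol. The remaining single point brings a reaction energy in electronic energy between the minima at the two ends of the path at ωB97M-V/def2-TZVP//B3LYP-D3(BJ)/def2-SVP in the gas phase that comes to 21.3 kcal/mol.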